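Let us put the step on the board: `Fc1ccccc1[CH2:8][OH:9].C[C:1](CF)=[O:5]>>Fc1ccccc1[CH:8]=[O:9].C[C@@H:1](CF)[OH:5]`. C8 carries O9, with H9 on that oxygen, and it also carries H8 and a benzene ring. The ring has a fluorine on the carbon next to the one bearing C8. C1 carries O5 as its carbonyl oxygen, along with a methyl group and a fluoromethyl group. As drawn, from left to right, this step is an uncatalysed transfer of two hydrogens from an alcohol to a carbonyl group. We can read the changes off the drawing: H8-C1 forms and H9-O5 forms, while H8-C8 breaks and O9-H9 breaks.

The forecaster pictured both hydrogens in flight at once, with no metal to hold the two oxygens together. It reasoned that such a transfer should be demanding. The forecaster argued that the fluoromethyl group should make C1 a better hydride acceptor, and that the ring should help H8 depart. It concluded that these effects should pull the barrier down but leave a demanding step. The forecaster expected the loss of two hydrogens from the alcohol to cost energy. It reasoned that the fluorinated ketone should pay back more than an ordinary ketone. It judged that the two halves should nearly cancel and leave the step slightly uphill.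

Now we need a common footing. Unless something else is named, an energy here is an electronic energy at ωB97M-V/def2-TZVP on geometries from B3LYP-D3(BJ)/def2-SVP in the gas phase and a barrier is counted from the separated molecules. The climb comes out as a 26.8 kcal/mol barrier at ωB97M-V/def2-TZVP//B3LYP-D3(BJ)/def2-SVP in the gas phase, in electronic energy, above the separated molecules. The blind forecast of 40.0 kcal/mol for the barrier in electronic energy above the separated molecules at ωB97M-V/def2-TZVP//B3LYP-D3(BJ)/def2-SVP in the gas phase came out 13.2 kcal/mol too high.

Let us walk through the kinds of energy. With the zero-point energy included, we have a 24.1 kcal/mol barrier at ωB97M-V/def2-TZVP//B3LYP-D3(BJ)/def2-SVP in the gas phase, in electronic energy with zero-point energy, above the separated molecules. Enthalpy brings us to a 23.4 kcal/mol barrier at ωB97M-V/def2-TZVP//B3LYP-D3(BJ)/def2-SVP in the gas phase, in enthalpy, above the separated molecules. The free energy of activation is the gap in free energy between the saddle point and the starting molecules, the quantity that enters a rate. Here the calculation arrives at a 36.9 kcal/mol barrier at ωB97M-V/def2-TZVP//B3LYP-D3(BJ)/def2-SVP in the gas phase, in free energy (harmonic, 1 atm), above the separated molecules. Treating the low modes differently, we read a 38.0 kcal/mol barrier at ωB97M-V/def2-TZVP//B3LYP-D3(BJ)/def2-SVP in the gas phase, in free energy (low modes after Grimme, 1 atm), above the separated molecules. A change of standard state then gives a 35.0 kcal/mol barrier at ωB97M-V/def2-TZVP//B3LYP-D3(BJ)/def2-SVP in the gas phase, in free energy (harmonic, 1 M), above the separated molecules. Making both changes, we have a 36.1 kcal/mol barrier at ωB97M-V/def2-TZVP//B3LYP-D3(BJ)/def2-SVP in the gas phase, in free energy (low modes after Grimme, 1 M), above the separated molecules.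

Now we keep the geometries and vary the method. On the geometries optimised at B3LYP-D3(BJ)/def2-SVP, the saddle point's and those of the minima on both sides, the barrier in electronic energy above the separated molecules in the gas phase comes to 17.0 kcal/mol at B3LYP-D3(BJ)/def2-SVP, 24.0 kcal/mol at M06-2X/6-31G(d), 25.7 kcal/mol at M06-2X/def2-TZVP, 15.2 kcal/mol at PBE0-D3(BJ)/def2-SVP and 26.8 kcal/mol at ωB97M-V/def2-TZVP.

Last comes the surrounding medium. At B3LYP-D3(BJ)/def2-SVP, in electronic energy, the SMD (solvation model based on density) continuum model of acetonitrile in place of the gas phase raises the barrier, counted from the separated molecules, by 2.5 kcal/mol. For the second solvent, at B3LYP-D3(BJ)/def2-SVP, in electronic energy, the SMD (solvation model based on density) continuum model of toluene in place of the gas phase raises the barrier, counted from the separated molecules, by 1.7 kcal/mol.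

Where does the step lead? We arrive at a -1.2 kcal/mol reaction energy at ωB97M-V/def2-TZVP//B3LYP-D3(BJ)/def2-SVP in the gas phase, in electronic energy, between the separate, relaxed molecules of the two sides. The blind forecast of 1.0 kcal/mol for the reaction energy in electronic energy between the separate, relaxed molecules of the two sides at ωB97M-V/def2-TZVP//B3LYP-D3(BJ)/def2-SVP in the gas phase came out 2.2 kcal/mol too high. The path itself closes on a 0.3 kcal/mol reaction energy at ωB97M-V/def2-TZVP//B3LYP-D3(BJ)/def2-SVP in the gas phase, in electronic energy, between the minima at the two ends of the path.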